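Read from its alcohol end, the structure is `C(F)(c1c[c:1]([C:4](=[O:9])[NH:7][c:2]2n(C[C@@H]3OCCC3)nc(C(C)(C)C)[cH:5]2)[c:6](cc1)[O:3]CC(C)(O)C)(F)F`. A tertiary alcohol carbon with its pair of methyl groups leads through a methylene to the ether oxygen O3, which sits on C6 of a benzene ring. That ring carries a trifluoromethyl group opposite O3, and its carbon C1, bonded to C6, bears the carbonyl carbon C4 with its oxygen O9. On the other side of C4 stands N7, which holds H7 and the pyrazole carbon C2; the pyrazole carries a tertiary butyl group and, on the ring nitrogen bonded to C2, a methylene leading to an oxolane ring. The moving part is C4-N7. The motion is a rotation around the bond from carbon to nitrogen of an N-aryl amide. H7 and C2 trade places: H7 is on the side of O9 before the turn, C2 after the turn. Both geometries and energies were taken from a neural network potential, OrbMol v2.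

The forecaster, given only the drawing, treated C4-N7 as a secondary amide bond with partial double character, weakened here because the nitrogen lone pair was also drawn into the electron-rich pyrazole and the carbonyl carbon carried an aryl ring. It therefore judged the barrier somewhat lower than in a simple alkyl amide. It read the start as the strained, less favoured geometry, with the rings crowding each other, twisting out of plane, and leaving N7-H7 without an internal acceptor. It took the end as the normal amide arrangement, with H7 pointing toward O3 to close a hydrogen-bonded ring that also flattened the benzamide and relieved the crowding. It placed the end clearly below the start, counting the intrinsic preference, the sterics and the hydrogen bond together. At the saddle it pictured the nitrogen lone pair out of conjugation with the carbonyl, the nitrogen pyramidalising, and C4-N7 stretching toward a single bond. Counted from the normal form it judged the barrier much larger, as the hydrogen bond was lost too, and it set the barrier from this strained start well beneath that.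

Barriers count from the first minimum, in gas-phase electronic energy. The calculation places a saddle point 12.7 kcal/mol above the start. A single starting conformer lies behind the barrier. The step ends 4.0 kcal/mol below its start, and the profile holds a return barrier of 16.7 kcal/mol. The guess of 12.0 kcal/mol for the barrier was 0.7 kcal/mol too low, and the guess of -8.0 kcal/mol for the end minus the start ended up 4.0 kcal/mol too low. The potential was fitted to ωB97M-V with def2-TZVPD. C4-N7 runs from 1.37 Å through 1.44 Å at the transition state to 1.36 Å; on the axis at the transition state the forecaster offered 1.43 Å, which is 0.01 Å too short. Before the turn the angle sum at N7 is 359°, at the transition state about 340°, after the turn 360°. At the transition state the torsion angle O9-C4-N7-H7 comes to 66°; it is about 5° before the turn and about 175° after the turn. At the saddle point the dihedral angle O9-C4-N7-C2 comes to -63°; it is about 175° before the turn and about 5° after the turn. At the saddle point H7 and C2 straddle the carbonyl plane and lean toward O9. The contact H7···O3 reads 3.5 Å at the saddle point, against 3.9 Å before the turn and 1.9 Å after the turn. The group joined through C1-C4 turns as well: at the saddle point the twist about C1-C4 (zero when flat) comes to about 20°; it is about 60° before the turn and about 0° after the turn. The group joined through N7-C2 turns as well: the departure from flat about N7-C2 is about 45° before the turn, about 30° at the saddle point and about 90° after the turn. Before the turn C4-C1 is 1.50 Å, at the transition state 1.49 Å, after the turn 1.51 Å. Only one of the two paths over the top was calculated.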